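Start at the reactant end of the path, with the two partners as drawn and each bond where the drawing puts it: `[BH3-:3][NH3+:9].C/[N:2]=[CH:1]/CC1OCCO1>>[BH2:3][NH2:9].C[NH:2][CH2:1]CC1OCCO1`. The step drawn here, read from left to right, is a transfer of two hydrogens from an amine borane to an imine.

On the left stands the amine borane, `[BH3-:3][NH3+:9]`. B3 and N9 are joined to each other. B3 carries three hydrogens and a formal negative charge, and N9 carries three hydrogens and a formal positive charge. Two of those hydrogens are named here after the atoms they start on: H3 on B3 and H9 on N9. Beside it stands the imine, `C/[N:2]=[CH:1]/CC1OCCO1`. N2 bears a methyl group and is joined by a double bond to C1. C1 carries one hydrogen and a methylene group, and that methylene group leads to a five-membered ring with two oxygens in it, drawn alike on both sides of the arrow.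

Reading across the arrow, two bonds form, H9-N2 and H3-C1, and two break, H9-N9 and B3-H3. H9 goes from N9 to N2, H3 from B3 to C1. C1-N2 drops to a single bond. The drawing leaves open the height of the path and the order of these changes.

For reading the path, two conventions are needed. By bond order is meant the Wiberg bond order in the IAO basis, by charge the IAO charge. Barriers are counted from the complex of the two partners; unless something else is named they are given in electronic energy, in the gas phase, at B3LYP-D3(BJ)/def2-SVP.

H9 and H3 are the atoms to watch, each drawn on one partner at the left of the arrow and on the other at the right. At 4% of the stretch of the path in which the bonds change the electronic energy at B3LYP-D3(BJ)/def2-SVP in the gas phase is 8.6 kcal/mol above the complex of the two partners, with H9-N2 at 1.71 Å (bond order 0.12), H3-C1 at 2.03 Å (0.06), H9-N9 at 1.05 Å (0.78), B3-H3 at 1.22 Å (0.91).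

Where does the transition state lie? The transition state comes at 44% of the stretch of the path in which the bonds change. How high does it stand? The calculation finds a barrier in electronic energy above the complex of the two partners at B3LYP-D3(BJ)/def2-SVP in the gas phase that comes to 18.4 kcal/mol. Beside it stands a barrier in electronic energy above the complex of the two partners at ωB97M-V/def2-TZVP//B3LYP-D3(BJ)/def2-SVP in the gas phase that comes to 23.1 kcal/mol. How far have the bond changes come there? Judged by how far the bond changes have come at the transition state, 39% on average (under 40% early, over 60% late), the transition state is early; the per cent of the stretch says where it lies on the way, which is another measure. Which of the two new bonds has come further at that point? H3-C1 and H9-N2 are about equally far along at the transition state.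

For the transition state itself, read the four bonds H9-N2, H3-C1, H9-N9 and B3-H3 once more. At 44% of the stretch of the path in which the bonds change the electronic energy at B3LYP-D3(BJ)/def2-SVP in the gas phase is 18.4 kcal/mol above the complex of the two partners, with H9-N2 at 1.35 Å (bond order 0.40), H3-C1 at 1.49 Å (0.36), H9-N9 at 1.24 Å (0.51), B3-H3 at 1.36 Å (0.57). At 44% of that stretch the path is not yet at its end: the energy there lies 38.9 kcal/mol above the minimum at the product end of the path. The step has a reaction energy in electronic energy between the minima at the two ends of the path at B3LYP-D3(BJ)/def2-SVP in the gas phase that comes to -20.5 kcal/mol.

Do H9-N2 and H3-C1 change together or one after the other? Along the path H9-N2 and H3-C1 change together. H9-N2 reaches half of its change at 47% of the stretch of the path in which the bonds change, and H3-C1 reaches half of its change at 49% of that stretch. And the two bonds that break? H9-N9 reaches half of its change at 47% of that stretch, and B3-H3 reaches half of its change at 48% of that stretch. Along the path the bonds change in one stage.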